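Reminder to myself: read the groups before any number. In `C[C:3]1=[CH:6]CC[CH:4]=[CH:1]1` the methyl group sits on C3, an inner carbon of the diene, and C3 is bonded directly to C6, one end of that diene. The other end, C4, carries no group of its own, and neither does its neighbour C1. The six-membered ring closes through two methylene carbons between C6 and C4. In `FC(F)[CH:2]=[O:5]` the difluoromethyl group sits on C2, the carbon of the carbon-oxygen double bond, and O5 has nothing else on it. The whole step as drawn: `C[C:3]1=[CH:6]CC[CH:4]=[CH:1]1.FC(F)[CH:2]=[O:5]>>C[C:3]1=[CH:1][C@@H:4]2CC[C@H:6]1[C@@H:2](C(F)F)[O:5]2`.

The step drawn here, read from left to right, is a hetero-Diels-Alder reaction of a diene with a heterodienophile.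

Reading the drawing, two bonds form: C6-C2 and C4-O5. C3-C1 rises to a double bond. C6-C3 and C1-C4 each drop to a single bond, and C2-O5 drops to a single bond as well. So the carbon with the methyl group ends up in the new double bond, and C2, with its difluoromethyl group, ends up bonded to C6, right beside that carbon.

The saddle point and the minima on both sides were optimised at B3LYP-D3(BJ)/def2-SVP in gas phase. At the saddle point the reacting atoms form a ring of six atoms, and the transition state is exo, with difluoromethyl as the reference group. Every other level below is a single point on those optimised structures. Open questions: how high is the barrier, what is the reaction energy, and how far do these numbers differ from one level to another?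

Unless something else is named, an energy here is an electronic energy at B3LYP-D3(BJ)/def2-SVP in the gas phase and a barrier is counted from the separated molecules. The climb to the saddle point comes out as a barrier of 11.5 kcal/mol above the separated molecules, in electronic energy at B3LYP-D3(BJ)/def2-SVP in the gas phase. For the whole step the calculation finds a -28.0 kcal/mol reaction energy between the separate, relaxed molecules of the two sides, in electronic energy at B3LYP-D3(BJ)/def2-SVP in the gas phase.

Now the basis set. With B3LYP-D3(BJ)/6-31G(d), the saddle point carries a barrier of 10.8 kcal/mol above the separated molecules, in electronic energy at B3LYP-D3(BJ)/6-31G(d)//B3LYP-D3(BJ)/def2-SVP in the gas phase. The whole step comes to a -27.8 kcal/mol reaction energy between the separate, relaxed molecules of the two sides, in electronic energy at B3LYP-D3(BJ)/6-31G(d)//B3LYP-D3(BJ)/def2-SVP in the gas phase. With B3LYP-D3(BJ)/def2-SVP as the reference, B3LYP-D3(BJ)/6-31G(d)//B3LYP-D3(BJ)/def2-SVP moves the barrier, counted from the separated molecules, by no more than 0.7 kcal/mol, in electronic energy in the gas phase: the two values count as about the same.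

Which numbers belong to M06-2X/6-311+G(d,p)? The climb here comes out as a barrier of 16.0 kcal/mol above the separated molecules, in electronic energy at M06-2X/6-311+G(d,p)//B3LYP-D3(BJ)/def2-SVP in the gas phase. Across the step stands a -29.3 kcal/mol reaction energy between the separate, relaxed molecules of the two sides, in electronic energy at M06-2X/6-311+G(d,p)//B3LYP-D3(BJ)/def2-SVP in the gas phase. With B3LYP-D3(BJ)/def2-SVP as the reference, M06-2X/6-311+G(d,p)//B3LYP-D3(BJ)/def2-SVP gives a barrier, counted from the separated molecules, that is 4.5 kcal/mol higher, in electronic energy in the gas phase.

And ωB97X-D/6-311+G(d,p)? The saddle point now carries a barrier of 17.4 kcal/mol above the separated molecules, in electronic energy at ωB97X-D/6-311+G(d,p)//B3LYP-D3(BJ)/def2-SVP in the gas phase. For the whole step there is a -26.4 kcal/mol reaction energy between the separate, relaxed molecules of the two sides, in electronic energy at ωB97X-D/6-311+G(d,p)//B3LYP-D3(BJ)/def2-SVP in the gas phase. With B3LYP-D3(BJ)/def2-SVP as the reference, ωB97X-D/6-311+G(d,p)//B3LYP-D3(BJ)/def2-SVP gives a barrier, counted from the separated molecules, that is 5.9 kcal/mol higher, in electronic energy in the gas phase.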